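`C[CH2:6][CH:8](C)[CH:9](N)[CH:4]=O`

Question: what does a methyl group in place of a hydrogen on C8 do to the barrier of this fragmentation, and what differs at the two transition states?

Begin with the drawn structures. The methyl member is `C[CH2:6][CH:8](C)[CH:9](N)[CH:4]=O`, and the hydrogen member is `C[CH2:6][CH2:8][CH:9](N)[CH:4]=O`. In both, C9 bears the amino group and is bonded to the aldehyde carbon C4. C8 stands between C9 and the methylene carbon C6, which bears a methyl group of its own. The products of the methyl member are `C/[CH:8]=[CH:9]/N` and `C[CH2:6][CH:4]=O`; the hydrogen member gives `N[CH:9]=[CH2:8]` and the same aldehyde. Between reactant and products, C6-C4 forms, C9-C4 breaks and C8-C6 breaks, while C9-C8 rises to a double bond. The reacting atoms form a ring of four atoms at the transition state. The varied group sits directly on C8, an atom that gives up one bond and becomes one carbon of the new double bond.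

The forecaster reasoned that C8 would be depleted of electrons and flattened at the saddle point. A methyl group on that carbon was expected to donate electron density and to stabilise the transition state against its reactant. The forecaster argued that the double bond with the extra substituent would be the better product, and that part of this advantage would be felt at the barrier. It thought that the approach of C6 to C4 would be untouched by a group on the carbon being left. The forecaster expected the methyl member to have the lower barrier, by a clear margin.

On conventions, barriers are counted from the reactant as the data set optimised it on its own; unless something else is named they are given in electronic energy, in the gas phase, at B3LYP-D3/TZVP. The energies are the RGD1 data set's own, at B3LYP-D3/TZVP; the set assigned each saddle point to its reaction with a trained classifier and reports no path followed from any of them at a DFT level; bond orders and charges are ours, at B3LYP-D3(BJ)/def2-SVP on the data set's geometries. As to which member it is, the blind forecast that the methyl member would have the lower barrier holds: the barrier in electronic energy at B3LYP-D3/TZVP in the gas phase (above the reactant as the data set optimised it on its own) for the hydrogen member, 90.2 kcal/mol, is higher than that for the methyl member, 83.0 kcal/mol. The calculation finds that the barrier in electronic energy at B3LYP-D3/TZVP in the gas phase (above the reactant as the data set optimised it on its own) of the methyl member lies 7.2 kcal/mol below that of the hydrogen member. For the size of that gap, the blind forecast of 2.0 kcal/mol for the gap by which the methyl member would lie below the other, both barriers taken in electronic energy at B3LYP-D3/TZVP in the gas phase (above the reactant as the data set optimised it on its own), came out 5.2 kcal/mol too small.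

Now the transition states, bond by bond; by bond order is meant the Wiberg bond order in the IAO basis, at B3LYP-D3(BJ)/def2-SVP on the data set's geometries. The group stands on C8. The bond to ask about next is C8-C6, and here the two members are about the same in the mean share of their change in bond order that the three forming and breaking bonds have made, the share of its change in bond order that C8-C6 has made and the synchronicity, all at the transition state. In addition, the transition state is central in both members. Within the methyl member, C8-C6 is further along than C9-C4 at the transition state of the methyl member, and at the transition state of the methyl member, C9-C4 is less advanced than C6-C4. Within the hydrogen member, at the transition state of the hydrogen member, C8-C6 is further along than C6-C4, and at the transition state of the hydrogen member, C9-C4 is less advanced than C8-C6.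

Then the new bond to the aldehyde carbon: the share of its change in bond order that C6-C4 has made at the transition state of the methyl member, 51%, is larger than that at the transition state of the hydrogen member, 45%. For the bond between the aldehyde carbon and the carbon with the amino group, the share of its change in bond order that C9-C4 has made at the transition state of the hydrogen member, 40%, is larger than that at the transition state of the methyl member, 28%.

On the two product sides, the reaction energy in electronic energy at B3LYP-D3/TZVP in the gas phase (between the molecules of the two sides, each as the data set optimised it on its own) for the methyl member, 15.3 kcal/mol, is lower than that for the hydrogen member, 16.5 kcal/mol.

Which of these shares goes with the barrier in this pair?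

In this pair the lower barrier in electronic energy at B3LYP-D3/TZVP in the gas phase goes with the smaller share of its change in bond order that C9-C4 has made at the transition state.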